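For the step `N#Cc1ccc(/[CH:2]=[N+:9]2\CCC(=O)[N-:3]2)cc1.[CH2:6]=[O:7]>>N#Cc1ccc([C@H:2]2[N:9]3CCC(=O)[N:3]3[O:7][CH2:6]2)cc1`, in which partner A is `N#Cc1ccc(/[CH:2]=[N+:9]2\CCC(=O)[N-:3]2)cc1`, which bears C2, N3 and N9, and partner B is `[CH2:6]=[O:7]`, which bears C6 and O7, what happens to the bonds, and how high is the barrier?

The frontier orbitals come first. Partner A has the HOMO of partner A at -6.2 eV at B3LYP-D3(BJ)/def2-SVP and the LUMO of partner A at -3.0 eV at B3LYP-D3(BJ)/def2-SVP, and partner B has the HOMO of partner B at -7.4 eV at B3LYP-D3(BJ)/def2-SVP and the LUMO of partner B at -1.3 eV at B3LYP-D3(BJ)/def2-SVP. Which pairing of a filled orbital on one partner with the empty orbital on the other lies closer in energy? The gap from the HOMO of partner A to the LUMO of partner B at B3LYP-D3(BJ)/def2-SVP, 4.9 eV, is larger than the gap from the HOMO of partner B to the LUMO of partner A at B3LYP-D3(BJ)/def2-SVP, 4.4 eV.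

As drawn, from left to right, this step is a 1,3-dipolar cycloaddition of an azomethine imine to a carbonyl group. This way round is one of two ways in which these two partners could add; calculation alone does not settle which way such partners take in an experiment.

Now the structures. Partner A holds a five-membered ring with a carbonyl group and two methylene groups. N9 carries the formal positive charge and N3 the formal negative charge, and N3 is bonded to N9 and to the carbonyl carbon. C2 is double-bonded to N9 and carries a benzene ring bearing a cyano group. In partner B, C6 is double-bonded to O7. Two bonds form, C2-C6 and N3-O7, closing a ring through C2, C6, O7, N3 and N9. C2-N9 drops to a single bond, and C6-O7 drops to a single bond.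

The optimised saddle point has 1.75 Å for C2-C6 and 2.12 Å for N3-O7 at the transition state. For comparison, the new ring closes with C2-C6 measuring 1.56 Å at the product end of the path and N3-O7 measuring 1.56 Å. Bond orders are Wiberg bond orders in the IAO basis and charges are IAO charges, at B3LYP-D3(BJ)/def2-SVP. Which of the two new bonds has come further there? C2-C6 has covered 73% of the way to its product bond order at the transition state, and N3-O7 has covered 40% of the way to its product bond order. Along the path N3-O7 lags behind C2-C6. For the two old bonds the same point has a bond order of 1.09 for C2-N9 at the transition state and a bond order of 1.33 for C6-O7. Does the path hold an intermediate, and where between the two ends does the transition state lie? The path has a single stage, and the transition state is central. Which way does charge move between the partners at this point? Partner A has given up 0.29 e of charge at the transition state, and partner B has taken up 0.29 e of charge at the transition state.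

How high is the climb to this point? Energies are given in electronic energy at ωB97X-D/def2-TZVP//B3LYP-D3(BJ)/def2-SVP in the gas phase and a barrier is counted from the complex of the two partners, unless something else is named. The calculation puts the step at a barrier of 25.7 kcal/mol above the complex of the two partners, in electronic energy at ωB97X-D/def2-TZVP//B3LYP-D3(BJ)/def2-SVP in the gas phase. What does it cost to bend each partner into shape? The electronic distortion energy of partner B at B3LYP-D3(BJ)/def2-SVP in the gas phase, 21.2 kcal/mol, is smaller than that of partner A, 28.7 kcal/mol. Where does the step end? The path closes with a reaction energy that comes to 15.9 kcal/mol between the minima at the two ends of the path, in electronic energy at ωB97X-D/def2-TZVP//B3LYP-D3(BJ)/def2-SVP in the gas phase.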